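`CC(C)[C:2]#[N+:7][O-:8].C[C:6]#[C:9]C(F)(F)F`

Let us look first at what sits on the reacting atoms. On one molecule an isopropyl group stands on C2, C2 is triply bonded to N7, and N7 carries O8. On the other, C6 bears a methyl group, C9 bears a trifluoromethyl group, and a triple bond joins the two. On the board the whole step reads `CC(C)[C:2]#[N+:7][O-:8].C[C:6]#[C:9]C(F)(F)F>>CC(C)[c:2]1[n:7][o:8][c:6](C)[c:9]1C(F)(F)F`.

As drawn, from left to right, this step is a 1,3-dipolar cycloaddition of a nitrile oxide to an alkyne.

In the product, C2-C9 and O8-C6 are new bonds. The drawn product has a ring of five atoms.

What height should we give this climb from the drawing alone? One might expect the trifluoromethyl group to pull density from C9 and so make it a good site for the carbon end of the dipole, but that reasoning is probably mistaken: the group tends to make C6 the more electrophilic alkyne carbon, and the nucleophilic end of a nitrile oxide is the oxygen. The forecaster reasoned that the linear alkyne would have to bend. It reasoned that the trifluoromethyl group would lower the acceptor orbital, and that the barrier would sit below that of an unactivated alkyne. For the far end, the forecaster reasoned that two pi bonds would be traded for two sigma bonds. It argued that the delocalised ring would add stabilization, so the reaction energy should be negative.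

Now we need a convention. The setting, unless another is named: electronic energy, ωB97M-V/def2-TZVP//B3LYP-D3(BJ)/def2-SVP, the gas phase, with a barrier measured from the separated molecules.

For the saddle point, the calculation finds a 10.4 kcal/mol barrier above the separated molecules, in electronic energy at ωB97M-V/def2-TZVP//B3LYP-D3(BJ)/def2-SVP in the gas phase. The blind forecast of 14.0 kcal/mol for the barrier in electronic energy above the separated molecules at ωB97M-V/def2-TZVP//B3LYP-D3(BJ)/def2-SVP in the gas phase turned out 3.6 kcal/mol too high.

Let us walk through the kinds of energy from that starting point. Next on the board goes an 11.2 kcal/mol barrier above the separated molecules, in electronic energy with zero-point energy at ωB97M-V/def2-TZVP//B3LYP-D3(BJ)/def2-SVP in the gas phase. The enthalpy of activation is the enthalpy difference between the saddle point and the starting molecules: electronic energy plus zero-point and thermal energy plus the pressure-volume term. Beside it we write a 10.7 kcal/mol barrier above the separated molecules, in enthalpy at ωB97M-V/def2-TZVP//B3LYP-D3(BJ)/def2-SVP in the gas phase. Then comes a 24.0 kcal/mol barrier above the separated molecules, in free energy (harmonic, 1 atm) at ωB97M-V/def2-TZVP//B3LYP-D3(BJ)/def2-SVP in the gas phase. Treating the low modes brings us to a 24.5 kcal/mol barrier above the separated molecules, in free energy (low modes after Grimme, 1 atm) at ωB97M-V/def2-TZVP//B3LYP-D3(BJ)/def2-SVP in the gas phase. A change of standard state gives a 22.1 kcal/mol barrier above the separated molecules, in free energy (harmonic, 1 M) at ωB97M-V/def2-TZVP//B3LYP-D3(BJ)/def2-SVP in the gas phase. With the treated low modes, the same change gives a 22.6 kcal/mol barrier above the separated molecules, in free energy (low modes after Grimme, 1 M) at ωB97M-V/def2-TZVP//B3LYP-D3(BJ)/def2-SVP in the gas phase.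

Now we keep the structures and vary the method. One set of structures, the saddle point and the minima on both sides as optimised at B3LYP-D3(BJ)/def2-SVP, gives a barrier in electronic energy above the separated molecules in the gas phase of 5.6 kcal/mol at B3LYP-D3(BJ)/def2-SVP, 9.8 kcal/mol at B3LYP-D3(BJ)/def2-TZVP, 9.7 kcal/mol at PBE0-D3(BJ)/def2-TZVP, 9.5 kcal/mol at ωB97X-D/def2-SVP and 10.4 kcal/mol at ωB97M-V/def2-TZVP.

Read as shifts, with B3LYP-D3(BJ)/def2-SVP as the reference, B3LYP-D3(BJ)/def2-TZVP//B3LYP-D3(BJ)/def2-SVP gives a barrier, counted from the separated molecules, that is 4.2 kcal/mol higher, in electronic energy in the gas phase. Likewise, with B3LYP-D3(BJ)/def2-SVP as the reference, PBE0-D3(BJ)/def2-TZVP//B3LYP-D3(BJ)/def2-SVP gives a barrier, counted from the separated molecules, that is 4.1 kcal/mol higher, in electronic energy in the gas phase. The third comparison runs the same way: with B3LYP-D3(BJ)/def2-SVP as the reference, ωB97X-D/def2-SVP//B3LYP-D3(BJ)/def2-SVP gives a barrier, counted from the separated molecules, that is 3.9 kcal/mol higher, in electronic energy in the gas phase.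

What about a surrounding continuum? The barrier, counted from the separated molecules, rises by 1.9 kcal/mol on the way from the gas phase into a conductor-like polarizable continuum model of toluene, at B3LYP-D3(BJ)/def2-SVP, in electronic energy. With the second model of that solvent, the barrier, counted from the separated molecules, rises by 2.7 kcal/mol on the way from the gas phase into the SMD (solvation model based on density) continuum model of toluene, at B3LYP-D3(BJ)/def2-SVP, in electronic energy. We turn to the other solvent, where the barrier, counted from the separated molecules, rises by 3.6 kcal/mol on the way from the gas phase into a conductor-like polarizable continuum model of acetonitrile, at B3LYP-D3(BJ)/def2-SVP, in electronic energy. Its second model tells us that the barrier, counted from the separated molecules, rises by 3.7 kcal/mol on the way from the gas phase into the SMD (solvation model based on density) continuum model of acetonitrile, at B3LYP-D3(BJ)/def2-SVP, in electronic energy.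

Where does the step lead? It ends on a reaction energy that comes to -88.3 kcal/mol between the separate, relaxed molecules of the two sides, in electronic energy at ωB97M-V/def2-TZVP//B3LYP-D3(BJ)/def2-SVP in the gas phase. The blind forecast of -72.0 kcal/mol for the reaction energy in electronic energy between the separate, relaxed molecules of the two sides at ωB97M-V/def2-TZVP//B3LYP-D3(BJ)/def2-SVP in the gas phase turned out 16.3 kcal/mol too high. The path has a reaction energy that comes to -81.6 kcal/mol between the minima at the two ends of the path, in electronic energy at ωB97M-V/def2-TZVP//B3LYP-D3(BJ)/def2-SVP in the gas phase. We also write down a reaction energy that comes to -76.9 kcal/mol between the minima at the two ends of the path, in electronic energy at B3LYP-D3(BJ)/def2-SVP in the gas phase.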